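Question: how does the hydrogen of the formyl group in `O=Cc1ccon1` travel from carbon to oxygen, where on that path does the transition state lie, and how high is the climb?

Read the structures as drawn. The reactant, with labels `c1cc([CH:2]=[O:3])no1`, carries a formyl group on a five-membered ring that holds one nitrogen and one oxygen next to each other. C2 is the formyl carbon. It bears H2, it is doubly bonded to O3, and its third neighbour is the ring carbon that sits beside the ring nitrogen. In the product, `C1=CC(=[C+:2][OH:3])[N-]O1`, the former H2 stands on O3. C2 is drawn with a positive charge and a double bond to the ring carbon, and the ring nitrogen is drawn with a negative charge. Two bonds to hydrogen are therefore at stake: C2-H2 breaks and O3-H2 forms. O3-C2 drops to a single bond. The three reacting atoms C2, O3 and H2 make up a ring of three atoms at the transition state.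

What would one expect from these drawings alone? The forecaster reasoned that H2 would have to pass through a three-centre arrangement and would be held there weakly by both carbon and oxygen. It reasoned that giving up the bond from carbon to hydrogen would be costly with the bond to oxygen only partly made. The forecaster judged that the product would lie high above the aldehyde, and that conjugation with the ring should ease the climb only somewhat. The forecaster inferred that so high a product should pull the transition state toward itself, so a late transition state was expected. It pictured the hydrogen swinging away from carbon and only then settling on oxygen, so the stretching of the old bond was expected to come before the making of the new one. The forecaster expected no intermediate and no hidden second event, so that the migration would run in one stage.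

Now follow the path from the reactant end. Two conventions come in here. On energies, barriers are counted from the minimum at the reactant end of the path; unless something else is named they are given in electronic energy, in the gas phase, at B3LYP-D3(BJ)/def2-SVP. On bonding, by bond order is meant the Wiberg bond order in the IAO basis, by charge the IAO charge.

Look at where H2 stands between its two partners near the start of the stretch: at 15% of the stretch of the path in which the bonds change the electronic energy at B3LYP-D3(BJ)/def2-SVP in the gas phase is 82.0 kcal/mol above the minimum at the reactant end of the path, with O3-H2 at 1.29 Å (bond order 0.18), C2-H2 at 1.20 Å (0.69).

The next thing to find is the top of the path. The calculation places it as follows: the transition state lies at 34% of the stretch of the path in which the bonds change. On that placement, the blind forecast that the transition state would be late does not hold: judged by how far the bond changes have come, the transition state is central. For the height of the top the calculation gives a barrier of 86.5 kcal/mol in electronic energy above the minimum at the reactant end of the path at B3LYP-D3(BJ)/def2-SVP in the gas phase. With the second functional on the same geometries it gives a barrier of 84.0 kcal/mol in electronic energy above the minimum at the reactant end of the path at ωB97M-V/def2-TZVP//B3LYP-D3(BJ)/def2-SVP in the gas phase. On the height, the blind forecast of 74.0 kcal/mol for the barrier in electronic energy above the minimum at the reactant end of the path at B3LYP-D3(BJ)/def2-SVP in the gas phase came out 12.5 kcal/mol too low.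

Beyond the top, watch the same two distances to H2 close to the product end: at 91% of the stretch of the path in which the bonds change the electronic energy at B3LYP-D3(BJ)/def2-SVP in the gas phase is 65.6 kcal/mol above the minimum at the reactant end of the path, with O3-H2 at 0.98 Å (bond order 0.76), C2-H2 at 1.57 Å (0.06).

Do the two bonds to hydrogen change one after the other? On the sequence, the blind forecast that C2-H2 would change before O3-H2 along the path stays open: the calculation does not settle it. On the course of the path as a whole, the forecast that the path would run in one stage holds: the path has a single stage.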